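`[NH:3]=[CH2:4].[H]/N=C(\C)[NH:2][N:9]=O`

Bonds to make here: C4-N2 and N3-N9. Bond to break: N2-N9. C4 and N3 start out doubly bonded in `[CH2:4]=[NH:3]`, and C4-N3 drops to a single bond in the same step. The partner `[H]/N=C(\C)[NH:2][N:9]=O` carries N9, with its oxygen, on N2. In the product `[H]/N=C(\C)[NH:2][CH2:4][NH:3][N:9]=O`, N9 is bonded to N3, and C4 bridges N2 and N3. So N9 changes nitrogens while the methylene carbon C4 ends up between the two nitrogens N2 and N3. The carbon bearing the methyl group and its imine nitrogen stay as drawn on both sides.

At the saddle point the reacting atoms form a ring of four atoms: C4, N2, N9 and N3. That saddle point and the minima on both sides were optimised at B3LYP-D3(BJ)/def2-SVP in the gas phase. The other two levels, M06-2X/def2-TZVP and ωB97M-V/def2-TZVP, are single points on those geometries.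

Open questions for later me: what does each single point do to the barrier, in which direction and by how much? And how high does the barrier come out at each of the three levels?

For the energies in these notes, the level is B3LYP-D3(BJ)/def2-SVP in the gas phase and the energies are given in electronic energy, unless something else is named; a barrier is counted from the separated molecules. Shifts come first, starting with the first of the two single points: going from B3LYP-D3(BJ)/def2-SVP to M06-2X/def2-TZVP//B3LYP-D3(BJ)/def2-SVP, in electronic energy in the gas phase, raises the barrier, counted from the separated molecules, by 9.7 kcal/mol. On to the second single point: going from B3LYP-D3(BJ)/def2-SVP to ωB97M-V/def2-TZVP//B3LYP-D3(BJ)/def2-SVP, in electronic energy in the gas phase, raises the barrier, counted from the separated molecules, by 8.6 kcal/mol.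

Now the heights themselves: with the saddle point and the minima on both sides kept as optimised at B3LYP-D3(BJ)/def2-SVP, the barrier in electronic energy above the separated molecules in the gas phase comes to 28.2 kcal/mol at B3LYP-D3(BJ)/def2-SVP, 37.9 kcal/mol at M06-2X/def2-TZVP and 36.9 kcal/mol at ωB97M-V/def2-TZVP.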